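How high is the barrier of the step `CC(=O)[C:8]#[N+:1][O-:6].CC/[CH:5]=[N:3]/C>>CC[C@H:5]1[O:6][N:1]=[C:8](C(C)=O)[N:3]1C`, and on what does the quoted number depend?

Two bonds have to be made, C8-N3 and O6-C5, and the drawing shows none that breaks outright. C8-N1 drops to a double bond and N3-C5 drops to a single bond. The formal charges on N1 and O6 are gone in the product, where O6, N1, C8, N3 and C5 make up a ring of five atoms. C8 carries the acetyl group, C5 the ethyl group and N3 a methyl group.

The step drawn here, read from left to right, is a 1,3-dipolar cycloaddition of a nitrile oxide to an imine.

Three questions are open. How high does the saddle point stand? From which starting point is that height counted? And how far does the number move when the same structures are treated at other levels?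

What follows is electronic energy at ωB97M-V/def2-TZVP on geometries from B3LYP-D3(BJ)/def2-SVP in the gas phase, with each barrier counted from the separated molecules, wherever nothing else is named. For the height of the saddle point the calculation gives a 9.2 kcal/mol barrier in electronic energy above the separated molecules at ωB97M-V/def2-TZVP//B3LYP-D3(BJ)/def2-SVP in the gas phase.

The separated molecules are one starting point. The two partners also form a complex, and that is a second starting point. From there the same saddle point has a 15.5 kcal/mol barrier in electronic energy above the complex of the two partners at ωB97M-V/def2-TZVP//B3LYP-D3(BJ)/def2-SVP in the gas phase. How far apart do the two zeros lie? Counted from the complex of the two partners the barrier in electronic energy at B3LYP-D3(BJ)/def2-SVP in the gas phase is 7.7 kcal/mol higher than counted from the separated molecules. Keep basis-set superposition in mind: with a double-zeta basis, partners that sit close use each other's basis functions, so the complex and the saddle point both come out a few kcal/mol too low relative to the separated molecules.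

Next comes the level of theory. The geometries stay as they are while the energy is evaluated anew on them. On the geometries optimised at B3LYP-D3(BJ)/def2-SVP, the saddle point's and those of the minima on both sides, the barrier in electronic energy above the separated molecules in the gas phase comes to 5.1 kcal/mol at B3LYP-D3(BJ)/def2-SVP, 3.6 kcal/mol at B3LYP-D3(BJ)/6-31G(d), 8.0 kcal/mol at M06-2X/6-31G(d), 5.7 kcal/mol at PBE0-D3(BJ)/def2-SVP and 9.2 kcal/mol at ωB97M-V/def2-TZVP.

Three shifts are measured against the level that produced the geometries. With the functional kept and the basis changed, from B3LYP-D3(BJ)/def2-SVP to B3LYP-D3(BJ)/6-31G(d)//B3LYP-D3(BJ)/def2-SVP the barrier, counted from the separated molecules, falls by 1.5 kcal/mol; both barriers are in electronic energy in the gas phase. With the basis kept and the functional changed, from B3LYP-D3(BJ)/def2-SVP to PBE0-D3(BJ)/def2-SVP//B3LYP-D3(BJ)/def2-SVP the barrier, counted from the separated molecules, moves by 0.6 kcal/mol: the two values count as about the same; both barriers are in electronic energy in the gas phase. With both changed, from B3LYP-D3(BJ)/def2-SVP to M06-2X/6-31G(d)//B3LYP-D3(BJ)/def2-SVP the barrier, counted from the separated molecules, rises by 2.9 kcal/mol; both barriers are in electronic energy in the gas phase.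

Where does the step lead? The step has a reaction energy that comes to -35.9 kcal/mol in electronic energy between the minima at the two ends of the path at ωB97M-V/def2-TZVP//B3LYP-D3(BJ)/def2-SVP in the gas phase. It also has a reaction energy that comes to -28.2 kcal/mol in electronic energy between the minima at the two ends of the path at B3LYP-D3(BJ)/def2-SVP in the gas phase.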